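`[CH:6]#[N+:1][S-:9].C[C:5](C)=[CH:4]C=O`

Look at the drawings before anything else. Both reactions use the same small partner, `C#[N+][S-]`, and both alkenes have two methyl groups on one end of the double bond. That end is C5. The other end, C4, has one hydrogen and the group that varies. In the formyl partner, `C[C:5](C)=[CH:4]C=O`, C4 is tied to a carbonyl carbon. In the acetoxy partner, `CC(=O)O[CH:4]=[C:5](C)C`, C4 is tied to an oxygen, and that oxygen carries the carbonyl of an ester group.

The two reactions as drawn are `[CH:6]#[N+:1][S-:9].C[C:5](C)=[CH:4]C=O>>C[C:5]1(C)[CH:6]=[N:1][S:9][C@@H:4]1C=O` and `[CH:6]#[N+:1][S-:9].CC(=O)O[CH:4]=[C:5](C)C>>CC(=O)O[C@H:4]1[S:9][N:1]=[CH:6][C:5]1(C)C`. Two bonds form, C6-C5 and S9-C4, and C5-C4 drops to a single bond while C6-N1 drops from a triple to a double bond. The change therefore sits directly on C4, an atom that gains a bond, and one atom away from C5, which gains the other.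

The forecaster judged that the surroundings at C5 were the same in both members, so any difference would have to come from the group on C4. It reasoned that the acetoxy oxygen would feed its lone pair into the alkene and work against the small partner, which it mistakenly thought should prefer to give electrons from C6, though the nucleophilic end of a nitrile sulfide is the sulfur. The forecaster thought the formyl group would pull down the empty orbital of the alkene and, on that same premise, leave negative charge on C4 for the soft sulfur to capture. The forecaster concluded that the formyl member would have the lower barrier, and it guessed a figure for the gap.

What follows is electronic energy at ωB97M-V/def2-TZVP on geometries from B3LYP-D3(BJ)/def2-SVP in the gas phase wherever nothing else is named, with each barrier counted from the separated molecules. On the order of the two members: the blind forecast that the formyl member would have the lower barrier holds: the barrier in electronic energy above the separated molecules at ωB97M-V/def2-TZVP//B3LYP-D3(BJ)/def2-SVP in the gas phase for the acetoxy member, 11.0 kcal/mol, is higher than that for the formyl member, 9.2 kcal/mol. The blind forecast of 3.0 kcal/mol for the gap by which the formyl member would lie below the other, both barriers taken in electronic energy above the separated molecules at ωB97M-V/def2-TZVP//B3LYP-D3(BJ)/def2-SVP in the gas phase, came out 1.2 kcal/mol too large, which counts as a hit. With acetoxy on C4 in place of formyl, the barrier in electronic energy above the separated molecules at ωB97M-V/def2-TZVP//B3LYP-D3(BJ)/def2-SVP in the gas phase of the acetoxy member lies 1.8 kcal/mol above that of the formyl member.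

Now to the transition states. The formyl member's is s-cis: the oxygen of the carbonyl group on C4 stands on the same side of its bond to C4 as the double bond C5-C4. The new bond at the changed atom is S9-C4, and its partner in the ring closure is C6-C5. How far has each come at the top of the climb? Bond orders are Wiberg bond orders in the IAO basis, at B3LYP-D3(BJ)/def2-SVP. The transition state is early in both members, and in the calculation the two members are about the same in the mean share of their change in bond order that the two forming bonds have made, the share of its change in bond order that C6-C5 has made and the share of its change in bond order that S9-C4 has made, all at the transition state.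

What a chemist asks next is how evenly the two new bonds move in each member. On that count, the synchronicity at the transition state of the formyl member, 0.78, is smaller than that at the transition state of the acetoxy member, 0.84.

The step ends at the five-membered ring, `C[C:5]1(C)[CH:6]=[N:1][S:9][C@@H:4]1C=O` for formyl and `CC(=O)O[C@H:4]1[S:9][N:1]=[CH:6][C:5]1(C)C` for acetoxy, with the varied group still on C4, now beside sulfur. For these ring products, the reaction energy in electronic energy between the separate, relaxed molecules of the two sides at ωB97M-V/def2-TZVP//B3LYP-D3(BJ)/def2-SVP in the gas phase for the formyl member, -49.1 kcal/mol, is higher than that for the acetoxy member, -53.0 kcal/mol.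

The geometry method gives its own pair of barriers: the barrier in electronic energy above the separated molecules at B3LYP-D3(BJ)/def2-SVP in the gas phase for the formyl member, 4.2 kcal/mol, is lower than that for the acetoxy member, 6.0 kcal/mol.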